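I read the drawing before anything else. The reactant is `[H]/[N:2]=[N:3]\[N:9](C)[CH2:1]O`. Three nitrogens stand in a chain: N2, N3, N9. N2 carries one hydrogen and is drawn with a double bond to N3. N9 is the fully substituted nitrogen. It bears a methyl group and the carbon C1. C1 is a methylene carbon, and a hydroxyl group sits on it. That oxygen is the only heteroatom next to the reacting carbon outside the chain.

Now the product, `C/[N:9]=[N:3]\[NH:2][CH2:1]O`. C1 sits on N2, beside the hydrogen that N2 had in the reactant. N9 keeps its methyl group and is drawn with a double bond to N3. I list the changes. C1-N9 breaks. C1-N2 forms. N2-N3 drops to a single bond. N3-N9 rises to a double bond. The hydroxymethyl group has changed ends of the chain, and the double bond has changed sides. The four reacting atoms, C1, N9, N3 and N2, make a ring of four atoms at the transition state.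

What would one expect from the structures alone? The forecaster reasoned that a four-membered cyclic arrangement should give poor overlap at both nitrogens at once, so the barrier should be large. It reasoned that two features should soften this. The forecaster thought the hydroxyl oxygen could feed a lone pair into C1 as the bonds to nitrogen loosen. The forecaster argued that the three nitrogens should share the negative charge left on them, so that the chain should let go of the carbon easily. The forecaster concluded that the barrier should lie under that of a plain four-centre carbon shift. The forecaster pictured a cation-like carbon, so both partial bonds were expected to be long. It reasoned that a stretched single bond should have given up a large share of its bond order, while the new bond at a like distance should have taken up a small share. The forecaster judged the breaking bond to be the further along of the two.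

I go to the geometry of the saddle point. The calculation gives this comparison: C1-N9 at the transition state, 2.28 Å, is shorter than C1-N2, 2.40 Å. On the breaking bond: the blind forecast of 2.05 Å for C1-N9 at the transition state is 0.23 Å shorter than the calculated value. On the forming bond: the forecast of 2.10 Å for C1-N2 is 0.30 Å shorter than the calculated value.

Distances alone do not tell me how far a bond has changed. I need bond orders, and a convention for them: charges are IAO charges and bond orders are Wiberg bond orders in the IAO basis, at B3LYP-D3(BJ)/def2-SVP on the data set's geometries. The calculation gives C1-N9 with a bond order of 0.34 at the transition state and C1-N2 with a bond order of 0.28. As shares of the whole change: C1-N9 has made 66% of its change in bond order, and C1-N2 has made 28% of its change in bond order. On the two changing bonds: the blind forecast that C1-N9 would be further along than C1-N2 at the transition state holds: at the transition state, C1-N2 is less advanced than C1-N9. What about the chain itself? There the calculation gives N2-N3 with a bond order of 1.55 at the transition state and N3-N9 with a bond order of 1.47. Is the carbon cation-like? The calculation puts 0.03 e on C1, beside -0.41 e on N2 and -0.26 e on N9. Where does the saddle point stand between the two sides? Averaged, the two forming and breaking bonds have made 47% of their change in bond order on average, and the saddle point is central.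

Only now do I ask about energy. The convention: unless something else is named, an energy here is an electronic energy at B3LYP-D3/TZVP in the gas phase, and a barrier is counted from the reactant as the data set optimised it on its own. The saddle point and the energies, at B3LYP-D3/TZVP, come from the RGD1 data set, which assigned the saddle point to this reaction with a trained classifier and reports no path followed from it at a DFT level; ours, on the data set's geometries, are the bond orders and charges, at B3LYP-D3(BJ)/def2-SVP. The data set lists this step in the opposite direction: the side told here as the reactant is the one that it lists as the product, and the barrier told here is counted from the data set's own energies of the saddle point and of that side.

How high is the climb? The calculation gives a barrier in electronic energy at B3LYP-D3/TZVP in the gas phase (above the reactant as the data set optimised it on its own) that comes to 51.6 kcal/mol. On the barrier: the blind forecast of 38.0 kcal/mol for the barrier in electronic energy at B3LYP-D3/TZVP in the gas phase (above the reactant as the data set optimised it on its own) lies 13.6 kcal/mol under the calculated value. How do the two sides compare? The calculation gives a reaction energy in electronic energy at B3LYP-D3/TZVP in the gas phase (between the molecules of the two sides, each as the data set optimised it on its own) that comes to -4.7 kcal/mol. For the way back the calculation gives a 56.3 kcal/mol reverse barrier in electronic energy at B3LYP-D3/TZVP in the gas phase (above the product as the data set optimised it on its own).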